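One bond has to be made and two broken in `C[C:8](C)([S@@+:4](c1cccc(F)c1)[CH2-:9])[CH3:6]>>Fc1cccc([S:4][CH3:9])c1.C[C:8](C)=[CH2:6]`: H6-C9 forms, and H6-C6 and C8-S4 break. H6 passes from C6 to C9, S4 stays bonded to C9 and to the fluorinated ring, and C6-C8 rises to a double bond in the drawn alkene.

The step drawn here, read from left to right, is an alpha',beta elimination of a free sulfonium ylide over five centres, the ylide carbon taking the beta hydrogen, giving an alkene and a sulfide.

The saddle point and the minima on both sides were optimised at B3LYP-D3(BJ)/def2-SVP, and every other level below is a single point on those geometries. How high is the barrier at the geometry's own level, and what is the reaction energy there? Here the level is B3LYP-D3(BJ)/def2-SVP in the gas phase, energies are told in electronic energy and a barrier is measured from the reactant at its lowest located minimum, save where something else is named. For the passage of H6 the calculation gives a 9.4 kcal/mol barrier at B3LYP-D3(BJ)/def2-SVP in the gas phase, in electronic energy, above the reactant at its lowest located minimum. The step as a whole comes out with a reaction energy of -33.5 kcal/mol at B3LYP-D3(BJ)/def2-SVP in the gas phase, in electronic energy, between the separate, relaxed molecules of the two sides.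

How far do these numbers differ from level to level? What does M06-2X/6-311+G(d,p) assign to these structures? The calculation returns a 15.8 kcal/mol barrier at M06-2X/6-311+G(d,p)//B3LYP-D3(BJ)/def2-SVP in the gas phase, in electronic energy, above the reactant at its lowest located minimum. For the whole step there is a reaction energy of -34.3 kcal/mol at M06-2X/6-311+G(d,p)//B3LYP-D3(BJ)/def2-SVP in the gas phase, in electronic energy, between the separate, relaxed molecules of the two sides. With B3LYP-D3(BJ)/def2-SVP as the reference, M06-2X/6-311+G(d,p)//B3LYP-D3(BJ)/def2-SVP gives a barrier, counted from the reactant at its lowest located minimum, that is 6.4 kcal/mol higher, in electronic energy in the gas phase.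

What comes out at M06-2X/def2-TZVP, where only the basis set is changed? The step now carries an 18.1 kcal/mol barrier at M06-2X/def2-TZVP//B3LYP-D3(BJ)/def2-SVP in the gas phase, in electronic energy, above the reactant at its lowest located minimum. Beside it stands a reaction energy of -31.9 kcal/mol at M06-2X/def2-TZVP//B3LYP-D3(BJ)/def2-SVP in the gas phase, in electronic energy, between the separate, relaxed molecules of the two sides. With B3LYP-D3(BJ)/def2-SVP as the reference, M06-2X/def2-TZVP//B3LYP-D3(BJ)/def2-SVP gives a barrier, counted from the reactant at its lowest located minimum, that is 8.7 kcal/mol higher, in electronic energy in the gas phase.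

Next comes another name on that basis set: how high is the saddle point at PBE0-D3(BJ)/def2-TZVP? On those geometries the calculation yields a 14.7 kcal/mol barrier at PBE0-D3(BJ)/def2-TZVP//B3LYP-D3(BJ)/def2-SVP in the gas phase, in electronic energy, above the reactant at its lowest located minimum. It comes with a reaction energy of -27.6 kcal/mol at PBE0-D3(BJ)/def2-TZVP//B3LYP-D3(BJ)/def2-SVP in the gas phase, in electronic energy, between the separate, relaxed molecules of the two sides. With B3LYP-D3(BJ)/def2-SVP as the reference, PBE0-D3(BJ)/def2-TZVP//B3LYP-D3(BJ)/def2-SVP gives a barrier, counted from the reactant at its lowest located minimum, that is 5.3 kcal/mol higher, in electronic energy in the gas phase.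

What does ωB97M-V/def2-TZVP assign on the same basis set? The same geometries now carry a 19.1 kcal/mol barrier at ωB97M-V/def2-TZVP//B3LYP-D3(BJ)/def2-SVP in the gas phase, in electronic energy, above the reactant at its lowest located minimum. Alongside it the calculation has a reaction energy of -30.7 kcal/mol at ωB97M-V/def2-TZVP//B3LYP-D3(BJ)/def2-SVP in the gas phase, in electronic energy, between the separate, relaxed molecules of the two sides. With B3LYP-D3(BJ)/def2-SVP as the reference, ωB97M-V/def2-TZVP//B3LYP-D3(BJ)/def2-SVP gives a barrier, counted from the reactant at its lowest located minimum, that is 9.7 kcal/mol higher, in electronic energy in the gas phase.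

What stands for this saddle point at ωB97X-D/6-311+G(d,p), the last level, back on the basis set of the opening single point? The step is assigned a 15.7 kcal/mol barrier at ωB97X-D/6-311+G(d,p)//B3LYP-D3(BJ)/def2-SVP in the gas phase, in electronic energy, above the reactant at its lowest located minimum. With it goes a reaction energy of -34.9 kcal/mol at ωB97X-D/6-311+G(d,p)//B3LYP-D3(BJ)/def2-SVP in the gas phase, in electronic energy, between the separate, relaxed molecules of the two sides. With B3LYP-D3(BJ)/def2-SVP as the reference, ωB97X-D/6-311+G(d,p)//B3LYP-D3(BJ)/def2-SVP gives a barrier, counted from the reactant at its lowest located minimum, that is 6.3 kcal/mol higher, in electronic energy in the gas phase.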